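The bonds to be made in `N#CC/[CH:7]=[S+:1]/[O-:6].CC[C:8]#[C:2]C(=O)OC>>CC[C:8]1=[C:2](C(=O)OC)[O:6][S:1][C@@H:7]1CC#N` are C7-C8 and O6-C2. No bond has to be broken outright: C7-S1 drops to a single bond, and C8-C2 drops to a double bond. S1-O6 is drawn as a single bond on both sides of the arrow.

As drawn, from left to right, this step is a 1,3-dipolar cycloaddition of a sulfine (a thiocarbonyl oxide) to an alkyne.

Which atoms does each molecule bring? The sulfine `N#CC/[CH:7]=[S+:1]/[O-:6]` brings a chain of three: C7, S1 and O6. C7 is double-bonded to S1, and S1 is bonded to O6. The drawing puts a formal positive charge on S1 and a formal negative charge on O6. The alkyne `CC[C:8]#[C:2]C(=O)OC` brings the two carbons of its triple bond, C8 and C2.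

What else sits at these atoms? C7 carries one hydrogen and a cyanomethyl group. C8 carries an ethyl group. C2 carries the methyl ester group, bonded through its carbonyl carbon. Neither alkyne carbon bears a hydrogen, and S1 and O6 carry no substituent.

How do the ends of the two molecules pair up? C7, the carbon end of the sulfine, meets C8, the carbon with the ethyl group. O6, the oxygen end, meets C2, the carbon with the ester. At the saddle point C7, S1, O6, C2 and C8 form a ring of five atoms.

What is new in the product? `CC[C:8]1=[C:2](C(=O)OC)[O:6][S:1][C@@H:7]1CC#N` has a five-membered ring, closed by the two new bonds, with O6 and S1 as neighbours in it and a ring double bond between C8 and C2. The formal charges are gone. C7 now bears four different groups and is drawn with one configuration.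

Gas phase, electronic energies, barriers from the separated molecules; the geometries come from B3LYP-D3(BJ)/def2-SVP.

From B3LYP-D3(BJ)/def2-SVP to ωB97M-V/def2-TZVP this step's barrier goes from 10.5 kcal/mol to 20.8 kcal/mol: by +10.3 kcal/mol. Eight of ten of the 511 steps of its class computed alike show a move between +9.5 kcal/mol and +11.7 kcal/mol, with a median of +10.6 kcal/mol: this step lies inside that span. For a next step of this class computed alike: add the class's median to the barrier at B3LYP-D3(BJ)/def2-SVP and allow for 1.1 kcal/mol: so near the sum came to the barrier at ωB97M-V/def2-TZVP in eight of ten or more of these steps. For this step too the sum came within the allowance: 21.1 kcal/mol, 0.3 kcal/mol from its barrier at ωB97M-V/def2-TZVP.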